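Let us put on the board what the forecaster could see, and what it could not. It saw the open chain `C/[N:5]=[C:4](N)\[C:8](N)=[C:2](/C)N`, the ring `C[N:5]1[C:2](C)(N)[C:8](N)=[C:4]1N`, the bonds that change, and the question. It saw no number at all.

We read the drawing for ourselves. N5 carries a methyl group and is doubly bonded to C4. C4 bears an amino group and is joined to C8, which bears another amino group. C8 is doubly bonded to C2, and C2 carries a methyl group and an amino group. In the ring, N5 is bonded to C2, so a ring of four atoms closes. The bond C2-N5 forms. C8-C2 drops to a single bond. C4-C8 rises to a double bond. C4-N5 drops to a single bond. Nothing breaks outright.

Now the forecaster's line of thought. The forecaster pictured a ring closure of four electrons, in which the two ends of the chain would twist toward each other. It reasoned that a delocalized chain would be traded for a small ring, so the step should cost energy. The forecaster thought that the lone pair on N5 and some polar help should bring the barrier somewhat below that of an all-carbon closure. The forecaster argued that C2 already carries an amino group and a methyl group, so the substituents should do little for the barrier. It reasoned that an energy-costing step should have a transition state close to the ring in character. The forecaster inferred that the forming bond should then be fairly short for a transition state, and it thought that the carbon-nitrogen pairing should shorten it further.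

We turn to the calculation, geometry to begin with. The reacting atoms form a ring of four atoms at the saddle point, and along the path the bonds change in one stage. There the calculation gives a C2-N5 distance of 2.20 Å at the transition state. The ring itself ends up with a C2-N5 distance of 1.55 Å at the product end of the path.

How far are the bonds along? A word on definitions: the bond orders are of Wiberg's kind, in the IAO basis and the charges are IAO charges, at B3LYP-D3(BJ)/def2-SVP. For the new bond the calculation gives a C2-N5 bond order of 0.38 at the transition state, and C2-N5 has covered 42% of the way to its product bond order. Around the rest of the ring we find a C8-C2 bond order of 1.10, a C4-C8 bond order of 1.47 and a C4-N5 bond order of 1.20.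

The charges on the two ends come next. At the start the calculation puts C2 with a charge of 0.12 e at the reactant end of the path and N5 with a charge of -0.36 e. At the saddle point it puts C2 with a charge of 0.21 e at the transition state and N5 with a charge of -0.45 e.

Now we need energies, and a convention for them: what follows is electronic energy at ωB97M-V/def2-TZVP on geometries from B3LYP-D3(BJ)/def2-SVP in the gas phase wherever nothing else is named, with each barrier counted from the minimum at the reactant end of the path. For the climb, the calculation gives a barrier of 46.5 kcal/mol in electronic energy above the minimum at the reactant end of the path at ωB97M-V/def2-TZVP//B3LYP-D3(BJ)/def2-SVP in the gas phase. Across the functionals, the same saddle point gives a barrier in electronic energy above the minimum at the reactant end of the path in the gas phase of 44.4 kcal/mol at B3LYP-D3(BJ)/def2-SVP, 48.2 kcal/mol at M06-2X/def2-TZVP and 46.5 kcal/mol at ωB97M-V/def2-TZVP. For the whole step it gives a reaction energy of 23.0 kcal/mol in electronic energy between the minima at the two ends of the path at ωB97M-V/def2-TZVP//B3LYP-D3(BJ)/def2-SVP in the gas phase.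

That leaves the items one by one. On the height of the barrier: the blind forecast of 37.0 kcal/mol for the barrier in electronic energy above the minimum at the reactant end of the path at ωB97M-V/def2-TZVP//B3LYP-D3(BJ)/def2-SVP in the gas phase came out 9.5 kcal/mol too low. On the length of the forming bond: the blind forecast of 2.05 Å for C2-N5 at the transition state came out 0.15 Å too short, which counts as a hit. On the position of the saddle point along the path: the blind forecast that the transition state would be late does not hold: the transition state is central.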